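`N#Cc1ccc([N+:7]([CH-:8][CH:1]=[CH2:4])=[CH2:9])cc1`

This case starts from what the drawn reactant places around its reacting atoms. The nitrogen N7 carries the formal positive charge and bears a para-cyanophenyl ring; it is joined by a double bond to the methylene end C9 and by a single bond to C8. The carbon C8 carries the formal negative charge and one hydrogen, and it is joined to C1, which stands in a vinyl group ending in the methylene carbon C4. The two termini of this chain, C9 and C4, are thus the atoms that the drawing links, and the aryl ring with its cyano group stays on N7 on both sides. The reaction as drawn is `N#Cc1ccc([N+:7]([CH-:8][CH:1]=[CH2:4])=[CH2:9])cc1>>N#Cc1ccc([N:7]2[CH:8]=[CH:1][CH2:4][CH2:9]2)cc1`. As drawn, from left to right, this step is a 1,5-electrocyclisation of a C-vinyl azomethine ylide.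

The drawn product `N#Cc1ccc([N:7]2[CH:8]=[CH:1][CH2:4][CH2:9]2)cc1` holds a five-membered ring with nitrogen in it, and no formal charges remain. In that product the cyano-bearing ring stands on N7, now a neutral nitrogen within the new ring, and C8 is one end of a ring double bond whose other end is C1. In the drawing, C9-C4 forms as the new bond. C8-C1 rises to a double bond, while N7-C9 drops to a single bond and C1-C4 drops to a single bond.

What the drawings leave open are questions of energy and of position, and these are taken along the path from the reactant end to the product end. Unless something else is named, an energy here is an electronic energy at B3LYP-D3(BJ)/def2-SVP in the gas phase, and a barrier is counted from the minimum at the reactant end of the path. The bond orders are of Wiberg's kind, in the IAO basis and the charges are IAO charges.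

Where does the transition state lie? The transition state comes at 34% of the stretch of the path in which the bonds change. The bond to look at there is C9-C4: at 34% of the stretch of the path in which the bonds change the electronic energy at B3LYP-D3(BJ)/def2-SVP in the gas phase is 8.1 kcal/mol above the minimum at the reactant end of the path, with C9-C4 at 2.51 Å (bond order 0.43). How high is the barrier? The calculation finds a barrier of 8.1 kcal/mol in electronic energy above the minimum at the reactant end of the path at B3LYP-D3(BJ)/def2-SVP in the gas phase. Beside it stands a barrier of 7.6 kcal/mol in electronic energy above the minimum at the reactant end of the path at ωB97M-V/def2-TZVP//B3LYP-D3(BJ)/def2-SVP in the gas phase. How far has the bond change come at the transition state? Judged by how far the bond change has come at the transition state, 30% (under 40% early, over 60% late), the transition state is early; the per cent of the stretch says where it lies on the way, which is another measure. The path runs in one stage.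

Where does C9-C4 reach the midpoint of its change? C9-C4 reaches half of its change at 48% of the stretch of the path in which the bonds change. Then the atoms to look at are C9 and C4: at 96% of the stretch of the path in which the bonds change the electronic energy at B3LYP-D3(BJ)/def2-SVP in the gas phase is 29.0 kcal/mol below the minimum at the reactant end of the path, with C9-C4 at 1.79 Å (bond order 0.95). The point at 96% of that stretch is not the path's end: its energy stands 17.6 kcal/mol above the minimum at the product end of the path. For the step, the calculation gives a reaction energy of -46.6 kcal/mol in electronic energy between the minima at the two ends of the path at B3LYP-D3(BJ)/def2-SVP in the gas phase.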